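`CO/[CH:3]=[CH:7]/[CH:6]=[CH:4]/C.NC(=O)[CH:2]=[CH2:1]`

A methoxy group sits on C3 and a methyl group on C4 of the diene `CO/[CH:3]=[CH:7]/[CH:6]=[CH:4]/C`, while a carbamoyl group sits on C2 of `NC(=O)[CH:2]=[CH2:1]` and C1 is a plain methylene end. Drawn in full, the step is `CO/[CH:3]=[CH:7]/[CH:6]=[CH:4]/C.NC(=O)[CH:2]=[CH2:1]>>CO[C@H:3]1[CH:7]=[CH:6][C@@H:4](C)[CH2:1][C@@H:2]1C(N)=O`. As drawn, from left to right, this step is a Diels-Alder reaction. C4-C1 and C3-C2 are the two bonds that form, and they close a six-membered ring in `CO[C@H:3]1[CH:7]=[CH:6][C@@H:4](C)[CH2:1][C@@H:2]1C(N)=O`. C1-C2, C7-C3 and C4-C6 each drop to a single bond, and C6-C7 rises to a double bond. The methoxy-bearing C3 thereby ends up bonded to the carbamoyl-bearing C2. At the transition state the reacting atoms form a ring of six atoms, and the path is the exo one.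

The forecaster reasoned that the methoxy group would push electron density into the diene and that the amide carbonyl would pull density from the dienophile. It judged that orbital and polar factors would reinforce each other in the pairing of C3 with C2, so the barrier should be eased. The amide was thought to be only a moderate acceptor, so the barrier should not be very low. The forecaster reasoned that two strong sigma bonds would replace two weaker pi bonds, so the step should release energy. It thought that lost conjugation in the enol ether would take back some of that gain.

The setting, unless another is named: electronic energy, ωB97M-V/def2-TZVP//B3LYP-D3(BJ)/def2-SVP, the gas phase, with a barrier measured from the separated molecules. For this saddle point the calculation finds a barrier of 16.5 kcal/mol at ωB97M-V/def2-TZVP//B3LYP-D3(BJ)/def2-SVP in the gas phase, in electronic energy, above the separated molecules. The blind forecast of 18.0 kcal/mol for the barrier in electronic energy above the separated molecules at ωB97M-V/def2-TZVP//B3LYP-D3(BJ)/def2-SVP in the gas phase lies 1.5 kcal/mol over the calculated value and counts as a hit.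

The next question is how high the same saddle point stands at other levels of theory. Keeping the structures of the saddle point and of the minima on both sides as B3LYP-D3(BJ)/def2-SVP gave them, the barrier in electronic energy above the separated molecules in the gas phase is 9.7 kcal/mol at B3LYP-D3(BJ)/def2-SVP, 20.2 kcal/mol at B3LYP/6-31G(d), 15.5 kcal/mol at M06-2X/def2-TZVP, 13.5 kcal/mol at ωB97X-D/def2-SVP and 16.5 kcal/mol at ωB97M-V/def2-TZVP. Each of these can be set against the level that supplied the geometries. To begin with, from B3LYP-D3(BJ)/def2-SVP to B3LYP/6-31G(d)//B3LYP-D3(BJ)/def2-SVP the barrier, counted from the separated molecules, rises by 10.5 kcal/mol; both barriers are in electronic energy in the gas phase. Next, from B3LYP-D3(BJ)/def2-SVP to M06-2X/def2-TZVP//B3LYP-D3(BJ)/def2-SVP the barrier, counted from the separated molecules, rises by 5.8 kcal/mol; both barriers are in electronic energy in the gas phase. Likewise, from B3LYP-D3(BJ)/def2-SVP to ωB97X-D/def2-SVP//B3LYP-D3(BJ)/def2-SVP the barrier, counted from the separated molecules, rises by 3.8 kcal/mol; both barriers are in electronic energy in the gas phase.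

The continuum media come last. At B3LYP-D3(BJ)/def2-SVP, in electronic energy, a conductor-like polarizable continuum model of toluene in place of the gas phase raises the barrier, counted from the separated molecules, by 1.1 kcal/mol. With the other model, at B3LYP-D3(BJ)/def2-SVP, in electronic energy, the SMD (solvation model based on density) continuum model of toluene in place of the gas phase raises the barrier, counted from the separated molecules, by 1.5 kcal/mol. The second medium comes next, and at B3LYP-D3(BJ)/def2-SVP, in electronic energy, a conductor-like polarizable continuum model of acetonitrile in place of the gas phase raises the barrier, counted from the separated molecules, by 2.0 kcal/mol. With its other model, at B3LYP-D3(BJ)/def2-SVP, in electronic energy, the SMD (solvation model based on density) continuum model of acetonitrile in place of the gas phase raises the barrier, counted from the separated molecules, by 2.1 kcal/mol.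

Where the step leads is the last question. The path ends with a reaction energy of -31.1 kcal/mol at B3LYP-D3(BJ)/def2-SVP in the gas phase, in electronic energy, between the minima at the two ends of the path. The step has a reaction energy of -34.9 kcal/mol at ωB97M-V/def2-TZVP//B3LYP-D3(BJ)/def2-SVP in the gas phase, in electronic energy, between the minima at the two ends of the path. It also has a reaction energy of -42.6 kcal/mol at ωB97M-V/def2-TZVP//B3LYP-D3(BJ)/def2-SVP in the gas phase, in electronic energy, between the separate, relaxed molecules of the two sides. On the energy of the whole step, the blind forecast of -40.0 kcal/mol for the reaction energy in electronic energy between the separate, relaxed molecules of the two sides at ωB97M-V/def2-TZVP//B3LYP-D3(BJ)/def2-SVP in the gas phase lies 2.6 kcal/mol over the calculated value.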